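Which bonds change when this sulfide rearranges, and how high is the barrier?

Good question; let us begin with the groups around the reacting atoms in `FC(F)[C:7]([S:6][CH2:4][CH:2]=[CH2:3])=[CH2:9]>>FC(F)[C:7](=[S:6])[CH2:9][CH2:3][CH:2]=[CH2:4]`. The sulfur, S6, is bonded to two carbons. One of them is C7, which carries a difluoromethyl group and is double-bonded to a terminal methylene, C9. The other is C4, a methylene bonded to C2, and C2 in turn is double-bonded to a second terminal methylene, C3. So `[CH2:3]=[CH:2][CH2:4][S:6][C:7](=[CH2:9])C(F)F` is an allyl vinyl sulfide with the difluoromethyl group on the vinyl arm. S6 and C4 stand between the two double bonds.

Now walk along the chain from one end to the other: C9, C7, S6, C4, C2, C3. That makes six atoms, and the two ends are the methylene carbons C9 and C3. Compare this with the product, `[CH2:4]=[CH:2][CH2:3][CH2:9][C:7](=[S:6])C(F)F`. There C9 is bonded to C3, S6 is bonded to C7 alone, and the terminal double bond of the new butenyl chain runs between C2 and C4. The product is a thioketone that still bears the difluoromethyl group on C7.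

Bond by bond, C9-C3 forms and S6-C4 breaks. C7-S6 rises to a double bond, and so does C4-C2. C9-C7 drops to a single bond, and C2-C3 drops to a single bond. All of this happens in the same step, and the transition state is a chair, in which the reacting atoms form a ring of six atoms.

So how high is the barrier for this step?

Each number in a solvent rests on single points at the gas-phase geometries, in electronic energy at B3LYP-D3(BJ)/def2-SVP, and is set against the gas phase; the barrier is counted from the minimum at the reactant end of the path; up to 0.5 kcal/mol counts as about the same. The calculation finds a barrier of 16.9 kcal/mol in the gas phase. With the conductor-like model, acetonitrile lowers the barrier by 0.6 kcal/mol; toluene lowers it by 0.3 kcal/mol: the second counts as about the same as in the gas phase. With SMD, acetonitrile lowers the barrier by 1.1 kcal/mol; toluene lowers it by 0.8 kcal/mol. The conductor-like model and SMD lie within 0.5 kcal/mol of each other in the barrier, for each solvent. The charges are IAO charges. The labelled atoms are, as drawn, the six chain atoms C9, C7, S6, C4, C2 and C3: at them C9-C3 forms, S6-C4 breaks, C7-S6 and C4-C2 rise to double bonds, and C9-C7 and C2-C3 drop to single bonds. The labelled atoms bear 0.16 e less charge, whatever its sign, at the transition state than at the reactant end of the path. Of every 100 steps computed alike whose labelled atoms bear over 0.10 e less charge, signs aside, at the transition state, acetonitrile in the conductor-like model lowers the barrier in 31, leaves it about the same in 36 and raises it in 33: this step is one of the 31 with the lower barrier; in SMD acetonitrile lowers this step's barrier.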